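The question is how high the barrier of the step `COC(=O)[c:4]1nc[cH:2][n:9][n:6]1.CO[C:5]#[CH:8]>>COC(=O)[c:4]1nc[cH:2][c:5](OC)[cH:8]1.[N:9]#[N:6]` is, and how that number changes with what is quoted as the barrier. On the ring of `COC(=O)[c:4]1nc[cH:2][n:9][n:6]1`, C4 bears the ester group and C2 bears a hydrogen, with N6 and N9 bonded to each other between them. On the alkyne `[CH:8]#[C:5]OC`, C5 bears the methoxy group and C8 bears a hydrogen. C4-C8 and C2-C5 form, C4-N6 and N9-C2 break, and N6 and N9 leave as `N#N`, while `COC(=O)c1cc(OC)ccn1` remains.

As drawn, from left to right, this step is a Diels-Alder reaction of a triazine or pyridazine with an alkyne in which dinitrogen leaves in the same kinetic step. From the saddle point the path followed at this level leads down to the aromatic ring and dinitrogen and passes the bicyclic adduct's geometry without stopping at a minimum.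

Three questions stay open: how high is the saddle point in each kind of energy, what do other levels give on the same geometries, and what does a surrounding continuum do to the barrier?

To begin with one number, here the level is ωB97M-V/def2-TZVP//B3LYP-D3(BJ)/def2-SVP in the gas phase, energies are told in electronic energy and a barrier is measured from the separated molecules, save where something else is named. Starting from the bare electronic energy, the calculation places the saddle point at a barrier of 20.0 kcal/mol at ωB97M-V/def2-TZVP//B3LYP-D3(BJ)/def2-SVP in the gas phase, in electronic energy, above the separated molecules. Zero-point energy comes next, with a barrier of 20.7 kcal/mol at ωB97M-V/def2-TZVP//B3LYP-D3(BJ)/def2-SVP in the gas phase, in electronic energy with zero-point energy, above the separated molecules. Enthalpy follows, with a barrier of 20.0 kcal/mol at ωB97M-V/def2-TZVP//B3LYP-D3(BJ)/def2-SVP in the gas phase, in enthalpy, above the separated molecules. The first free energy comes out as a barrier of 33.9 kcal/mol at ωB97M-V/def2-TZVP//B3LYP-D3(BJ)/def2-SVP in the gas phase, in free energy (harmonic, 1 atm), above the separated molecules. Treating the low modes after Grimme gives a barrier of 34.2 kcal/mol at ωB97M-V/def2-TZVP//B3LYP-D3(BJ)/def2-SVP in the gas phase, in free energy (low modes after Grimme, 1 atm), above the separated molecules. The standard state of a free energy is the reference concentration or pressure at which every species is taken to be present. Referred to the other standard state, the harmonic treatment gives a barrier of 32.0 kcal/mol at ωB97M-V/def2-TZVP//B3LYP-D3(BJ)/def2-SVP in the gas phase, in free energy (harmonic, 1 M), above the separated molecules. The low-mode treatment then gives a barrier of 32.3 kcal/mol at ωB97M-V/def2-TZVP//B3LYP-D3(BJ)/def2-SVP in the gas phase, in free energy (low modes after Grimme, 1 M), above the separated molecules.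

What do other levels give when the geometries stay as they are? With the saddle point and the minima on both sides kept as optimised at B3LYP-D3(BJ)/def2-SVP, the barrier in electronic energy above the separated molecules in the gas phase comes to 16.6 kcal/mol at B3LYP-D3(BJ)/def2-SVP, 13.7 kcal/mol at PBE0-D3(BJ)/def2-SVP, 20.4 kcal/mol at ωB97X-D/def2-SVP and 20.0 kcal/mol at ωB97M-V/def2-TZVP. The geometry's own level now serves as the reference. Set against B3LYP-D3(BJ)/def2-SVP, PBE0-D3(BJ)/def2-SVP//B3LYP-D3(BJ)/def2-SVP lowers the barrier, counted from the separated molecules, by 2.9 kcal/mol; both barriers are in electronic energy in the gas phase. Set against B3LYP-D3(BJ)/def2-SVP, ωB97X-D/def2-SVP//B3LYP-D3(BJ)/def2-SVP raises the barrier, counted from the separated molecules, by 3.8 kcal/mol; both barriers are in electronic energy in the gas phase.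

The last question concerns the surrounding continuum. Going from the gas phase to a conductor-like polarizable continuum model of acetonitrile at B3LYP-D3(BJ)/def2-SVP, in electronic energy, raises the barrier, counted from the separated molecules, by 3.4 kcal/mol, and going from the gas phase to the SMD (solvation model based on density) continuum model of acetonitrile at B3LYP-D3(BJ)/def2-SVP, in electronic energy, raises the barrier, counted from the separated molecules, by 4.1 kcal/mol. For the second solvent, going from the gas phase to a conductor-like polarizable continuum model of toluene at B3LYP-D3(BJ)/def2-SVP, in electronic energy, raises the barrier, counted from the separated molecules, by 1.9 kcal/mol, and going from the gas phase to the SMD (solvation model based on density) continuum model of toluene at B3LYP-D3(BJ)/def2-SVP, in electronic energy, raises the barrier, counted from the separated molecules, by 2.9 kcal/mol.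

The step has a -112.7 kcal/mol reaction energy at B3LYP-D3(BJ)/def2-SVP in the gas phase, in electronic energy, between the minima at the two ends of the path. The same path has a -115.5 kcal/mol reaction energy at ωB97M-V/def2-TZVP//B3LYP-D3(BJ)/def2-SVP in the gas phase, in electronic energy, between the minima at the two ends of the path.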